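`CO[c:7]1[cH:9][cH:1]o[cH:8]1.COC(=O)[CH:5]=[O:2]>>COC(=O)[C@@H:5]1[C@H:1]2O[C@H:8]([C:7](OC)=[CH:9]2)[O:2]1` Two bonds form, C1-C5 and C8-O2, and none breaks. As drawn, a five-membered ring with one ring oxygen and a methoxy group meets an aldehyde that carries a methyl ester group; the product is a bicycle with an oxygen bridge. In the labelled drawing partner A is `CO[c:7]1[cH:9][cH:1]o[cH:8]1`, which bears C1, C7, C8 and C9, and partner B is `COC(=O)[CH:5]=[O:2]`, which bears O2 and C5. For the starting point of the computed step, the reactant end of the path is one complex in which the two partners lie side by side.

Bond by bond, the Wiberg order (IAO basis, at B3LYP-D3(BJ)/def2-SVP) at the reactant end of the path, then at the transition state, then at the product end: C1-C5 0.03, 0.54, 0.91; C8-O2 0.02, 0.40, 0.90; C9-C7 1.23, 1.51, 1.72; C1-C9 1.57, 1.21, 1.00; C7-C8 1.52, 1.17, 0.95; C5-O2 1.92, 1.35, 0.97. A synchronicity of 1 would mean that the bonds that form or break (C1-C5 and C8-O2) have all gone through the same share of their change in bond order at the transition state; it is 0.86, and the bonds that only change their order are not counted in it.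

The IAO charges on the labelled atoms, at B3LYP-D3(BJ)/def2-SVP, in e, again at the reactant end of the path, the transition state and the product end: C1 0.01, 0.04, 0.08; C9 -0.25, -0.23, -0.29; C7 0.16, 0.19, 0.19; C8 -0.02, 0.16, 0.25; C5 0.20, 0.06, 0.02; O2 -0.33, -0.45, -0.40. C5 is the aldehyde carbon, placed between the ester group and the carbonyl oxygen O2, and the largest shift toward negative charge among the labelled atoms on the way to the transition state is C5's: 0.14 e. C8 is the ring carbon that lies between the ring oxygen and the methoxy-bearing carbon C7; among the labelled atoms C8 has become more positive by 0.18 e on the way to the transition state, more than any other. For the ring compound taken whole, with its methoxy group included, partner A as a whole bears a net charge of +0.35 e at the transition state: it has given up that much negative charge to the other partner. The Wiberg orders of an atom's own changing bonds, summed at the reactant end of the path, then at the transition state, then at the product end: C5 (C1-C5 and C5-O2): 1.95, 1.89, 1.88, with less than 0.10 between the three; C8 (C8-O2 and C7-C8): 1.54, 1.57, 1.85, with a value at the transition state that is neither its lowest nor its highest by as much as 0.10. From the two molecules to the six-membered endo transition state, where C1-C5 and C8-O2 are the new bonds, the calculation gives a 14.0 kcal/mol barrier in electronic energy above the separated molecules at ωB97M-V/def2-TZVP//B3LYP-D3(BJ)/def2-SVP in the gas phase.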